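Look at the reaction as you have it drawn: `c1ccc(/[CH:9]=[CH:6]\[O:7][CH2:8][C:5]#[CH:4])cc1>>c1ccc([C@@H:9]([CH:4]=[C:5]=[CH2:8])[CH:6]=[O:7])cc1`. What sits at the reacting atoms? C9 carries a phenyl ring and one hydrogen, and it is doubly bonded to C6. C6 carries one hydrogen and O7, so the oxygen stands directly on the alkene carbon. O7 links on to the methylene carbon C8, which carries two hydrogens and C5. C5 and C4 are the two carbons of a terminal alkyne, with one hydrogen on C4 and none on C5. So you have an open chain of six atoms running from C9 to C4, and the phenyl ring on C9 is its one substituent beyond hydrogen. As drawn, from left to right, this step is a propargyl Claisen-type [3,3]-sigmatropic rearrangement to an allene.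

Which bonds change? Lay the two sides next to each other and you can read them off. C9-C4 is the new bond, and it joins the two ends of that chain. O7-C8 breaks. Those are the only two connections that differ between the structures: one bond forms and one breaks. The rest is a change of order along the chain. C6-O7 rises to a double bond, and C9-C6 drops to a single bond. C8-C5 rises to a double bond, and C5-C4 drops from a triple to a double bond. What do these atoms do at the saddle point? There the reacting atoms C9, C6, O7, C8, C5 and C4 form a ring of six atoms.

And what is new in the product? C6 is an aldehyde carbon, C4, C5 and C8 make up an allene with a methylene end at C8, and C9 is a stereocentre bearing hydrogen, the phenyl ring, C6 and C4.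

Barriers from the reactant at its lowest located minimum, in electronic energy, in the gas phase, on geometries optimised at B3LYP-D3(BJ)/def2-SVP. At M06-2X/def2-TZVP this step's barrier is 34.6 kcal/mol, at ωB97M-V/def2-TZVP 33.2 kcal/mol: a move by -1.4 kcal/mol. Among the 112 steps of its class computed alike the median move is -1.2 kcal/mol; between -1.8 kcal/mol and -0.9 kcal/mol lie eight of ten: this step lies inside that span. In eight of ten or more of these steps the class's median, added to the barrier at M06-2X/def2-TZVP, gave the barrier at ωB97M-V/def2-TZVP to within 0.6 kcal/mol: on a next step of the class computed alike allow for that much. This step's own sum, 33.4 kcal/mol, misses its barrier at ωB97M-V/def2-TZVP by 0.2 kcal/mol: within the allowance.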